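The forecaster pictured a chain of three nitrogens reaching for an activated triple bond. Let us put on the board what it saw, with labels on the reacting atoms: `C/[N:5]=[N+:7](\C)[N-:1]C(=O)C(F)F.CC(=O)[C:6]#[CH:2]>>CC(=O)[C:6]1=[CH:2][N:1](C(=O)C(F)F)[N:7](C)[N:5]1C`. As drawn, from left to right, this step is a 1,3-dipolar cycloaddition of an azimine to an alkyne. Partner A is `C/[N:5]=[N+:7](\C)[N-:1]C(=O)C(F)F`, which bears N1, N5 and N7, and partner B is `[CH:2]#[C:6]C(C)=O`, which bears C2 and C6.

Let us walk along the structures before we say anything else. In partner A, N1 carries the formal negative charge and the difluoroacetyl group, N7 in the middle carries the formal positive charge and a methyl group, and N5 at the other end carries the second methyl group and is joined to N7 by a drawn double bond. In partner B, C2 is the terminal alkyne carbon with its hydrogen, and C6 carries the acetyl group. On the right of the arrow we see a ring of five atoms: N1, C2, C6, N5 and N7. Two new bonds close it, N5-C6 and N1-C2. N5-N7 drops to a single bond, and C6-C2 is drawn triple on the left and double on the right.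

Now we follow the forecaster from these drawings toward a transition state. It reasoned that N1 would be the most nucleophilic atom of the dipole despite the pull of the difluoroacetyl group. It judged C2 to be the most electrophilic atom of the alkyne. The forecaster concluded that N1-C2 would be well advanced at the transition state. The forecaster thought that a neutral imine nitrogen and the carbonyl-bearing carbon would make a lagging bond, and that N5-C6 would stay considerably longer.

On the energy, the forecaster reasoned that an azimine would be a reactive dipole with a small gap to the alkyne. It thought that the ynone would be a good acceptor. It expected the difluoroacetyl group on N1 to raise the barrier a little. It expected the dipolar attraction within the complex to make the reference point somewhat low. The forecaster reasoned that the forming bonds would still be long and that the alkyne would be only modestly bent. It concluded that the transition state would be early.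

Now the calculation, and geometry comes first. The optimised saddle point has an N1-C2 distance of 1.91 Å at the transition state. The forecast of 2.15 Å for N1-C2 was 0.24 Å too long. At the acetyl-bearing end of the alkyne we find an N5-C6 distance of 2.51 Å; the forecast of 2.50 Å for N5-C6 was 0.01 Å too short, which counts as a hit. The closed ring then has an N5-C6 distance of 1.43 Å at the product end of the path and an N1-C2 distance of 1.40 Å. How many stages do we need on the board? The path has a single stage.

Next we ask how far each bond has come. Charges are IAO charges and bond orders are Wiberg bond orders in the IAO basis, at B3LYP-D3(BJ)/def2-SVP. At the saddle point the two new bonds stand at an N1-C2 bond order of 0.44 at the transition state and an N5-C6 bond order of 0.20. The three bonds of the old skeleton show an N5-N7 bond order of 1.45, a C6-C2 bond order of 2.39 and an N7-N1 bond order of 1.17. N1-C2 has made 40% of its change in bond order, and N5-C6 has made 19% of its change in bond order. Along the path N1-C2 changes before N5-C6. The two forming bonds have made 30% of their change in bond order on average at the transition state, and the structure carries a synchronicity of 0.64 at the transition state. Where does the saddle point sit on the path as a whole? The blind forecast that the transition state would be early holds: this is an early transition state.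

Next we look at the charges. Partner A has given up 0.13 e of charge at the transition state, and partner B has taken up 0.13 e of charge at the transition state. At one end of the nitrogen chain we compare a charge of -0.33 e on N1 at the reactant end of the path with a charge of -0.21 e on N1 at the transition state. At the other end we compare a charge of -0.24 e on N5 at the reactant end of the path with a charge of -0.17 e on N5 at the transition state. On the alkyne we set a charge of -0.11 e on C6 at the reactant end of the path beside a charge of -0.11 e on C6 at the transition state. Its partner carbon has a charge of -0.12 e on C2 at the reactant end of the path beside a charge of -0.13 e on C2 at the transition state.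

With the structures on the board, we come to the energies. Unless something else is named, an energy here is an electronic energy at ωB97M-V/def2-TZVP on geometries from B3LYP-D3(BJ)/def2-SVP in the gas phase, and a barrier is counted from the complex of the two partners. The whole step carries a reaction energy in electronic energy between the minima at the two ends of the path at ωB97M-V/def2-TZVP//B3LYP-D3(BJ)/def2-SVP in the gas phase that comes to -57.1 kcal/mol. And how high is the climb to the saddle point? Keeping the structures of the saddle point and of the minima on both sides as B3LYP-D3(BJ)/def2-SVP gave them, the barrier in electronic energy above the complex of the two partners in the gas phase is 12.9 kcal/mol at B3LYP-D3(BJ)/def2-SVP, 12.6 kcal/mol at B3LYP-D3(BJ)/6-31G(d), 12.2 kcal/mol at PBE0-D3(BJ)/def2-TZVP, 17.0 kcal/mol at ωB97X-D/def2-TZVP and 16.6 kcal/mol at ωB97M-V/def2-TZVP. The blind forecast of 14.0 kcal/mol for the barrier in electronic energy above the complex of the two partners at ωB97M-V/def2-TZVP//B3LYP-D3(BJ)/def2-SVP in the gas phase was 2.6 kcal/mol too low.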